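The forecaster could see the drawn structures and the bonds that change, but no energy and no length from the calculation. The step as drawn: `C(C(=O)N[c:7]1c(cc([cH:5][cH:6]1)Cl)C(F)(F)F)(=O)NC1CC(C)(NC(C)(C1)C)C.[C:4](F)(F)F>>FC(C1C=C(Cl)[CH:5][C@@H:6]([C:7]=1NC(C(NC1CC(NC(C1)(C)C)(C)C)=O)=O)[C:4](F)(F)F)(F)F`. The substrate carries a chlorine, a trifluoromethyl group and an amide nitrogen on its six-membered ring, and the radical carbon C4 bears three fluorines. C6-C4 is the one bond that forms, and none breaks. C6 bears a hydrogen on both sides of the arrow. In the drawn product C6-C5 and C7-C6 are single bonds, and the unpaired electron is drawn on C5.

As drawn, the step is an addition of a small carbon radical to a carbon of a six-membered aromatic ring.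

The forecaster reasoned that the step would cost only part of the ring's stabilisation. It reasoned that the new carbon-carbon bond would more than repay that cost, so the step should be clearly exothermic. The forecaster inferred an early transition state from that driving force. The forecaster judged the radical strongly electrophilic and pyramidal, so it should need little reorganisation and react quickly with the ring. The forecaster reasoned that the amide nitrogen on C7 should enrich C6 through its lone pair. The oxalamide carbonyl was thought to tie up part of that lone pair. The ring trifluoromethyl group and the chlorine should withdraw electron density and weaken the polar match. The forecaster expected a barrier slightly higher than for an electron-rich arene because of those two groups. It expected the saddle point to lie above the isolated molecules. Because the transition state should be early, C6-C4 should be long at the saddle point, short of its final length.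

The measure is gas-phase electronic energy, from the isolated molecules. The neural network potential OrbMol v2 gave the energies and structures.

This addition has a 2.2 kcal/mol barrier. The blind guess of 4.0 kcal/mol for the barrier lies 1.8 kcal/mol over the calculated value. The step as a whole carries a -23.3 kcal/mol reaction energy, between the separated, relaxed molecules of the two sides. The path was traced from a single initial conformer.

Now the geometry. Two ring bonds flank C6. Toward C5 the ring has C6-C5 of length 1.38 Å at the path's start, C6-C5 at 1.41 Å in the transition state and C6-C5 at 1.50 Å at the path's end. Toward C7 it has C7-C6 measuring 1.39 Å in the path's first minimum, C7-C6 at 1.42 Å in the transition state and C7-C6 at 1.51 Å at the product end of the path. The new bond appears in the product with C6-C4 measuring 1.54 Å at the path's end. For the saddle point, the computed structure has C6-C4 at 2.20 Å at the saddle. The forecast of 2.30 Å for C6-C4 is 0.10 Å longer than the calculated value. The potential aims to copy ωB97M-V with def2-TZVPD. A fit to DFT on similar steps raised the energy of the separated reactants by four tenths of a kcal/mol.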